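`C/[N:7]=[C:1](\c1ccc(Br)cc1)[O:2][C:8](C)=O`

Which bonds around N7, C8 and O2 have to be made and broken in `C/[N:7]=[C:1](\c1ccc(Br)cc1)[O:2][C:8](C)=O>>C[N:7]([C:1](c1ccc(Br)cc1)=[O:2])[C:8](C)=O`? The step drawn here, read from left to right, is a Mumm rearrangement. N7-C8 is the bond to make, and O2-C8 is the bond to break. Each side holds one molecule, and the two molecules are isomers.

What is the molecule on the left? It is `C/[N:7]=[C:1](/[O:2][C:8](C)=O)c1ccc(Br)cc1`, an imine with C1-N7 as its double bond. N7 bears a methyl group. C1 carries a para-bromophenyl group, and O2 is the single-bonded oxygen between C1 and C8, the carbonyl carbon of an acetyl group.

What is the molecule on the right? It is `C[C:8](=O)[N:7](C)[C:1](=[O:2])c1ccc(Br)cc1`, an imide. N7 stands between two carbonyl carbons, C1 and C8. The acetyl group held by O2 on the left is bonded to N7 here, and C1 is the carbonyl carbon of a para-bromobenzoyl group.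

What becomes of the bonds at C1? C1-N7 drops to a single bond. C1-O2 rises to a double bond. O2 ends as the carbonyl oxygen on C1, with no bond left to C8.

How do the two sides differ in their counts? N7 has two neighbours on the left and three on the right. The left molecule holds one carbonyl group, at C8; the right molecule holds two, at C1 and C8.

The two reaction energies told here are taken between the reactant and the product, each at its lowest located minimum, as the product side's energy less the reactant side's; in this class one molecule becomes another; everything here is at B3LYP-D3(BJ)/def2-SVP in the gas phase, the geometries and harmonic frequencies too; free energies are for ideal gases at 298.15 K, each species at 1 atm. This step has an electronic reaction energy of -18.8 kcal/mol; in free energy it stands at -16.7 kcal/mol: a correction of +2.1 kcal/mol. The entropy term alone comes to +1.3 kcal/mol: as many molecules leave as entered, and what changes is mostly vibration; beside the entropy term stands +0.8 kcal/mol of zero-point energy and thermal enthalpy. Across all classes, over 14,077 computed steps in which one molecule becomes another (none larger than 26 non-hydrogen atoms), the correction has a median of 0.0 kcal/mol, and four in five lie between -1.7 kcal/mol and +2.8 kcal/mol; without a class to go by, the estimate is the electronic reaction energy itself, give or take 2.8 kcal/mol. The 147 steps counted for this class have their median correction at +1.7 kcal/mol, and four in five of the corrections lie between +1.0 kcal/mol and +2.3 kcal/mol; the step told here stands inside that range. On a further step of the class the estimate of the reaction energy in free energy is its electronic reaction energy plus 1.7 kcal/mol, give or take 0.7 kcal/mol, as far as that range reaches from the median; neither margin says how accurate a reaction energy is at this level: each measures the spread of the correction. Worked on this step, the rule by the count of molecules keeps -18.8 kcal/mol; computed: -16.7 kcal/mol; 2.1 kcal/mol apart, inside the count's margin of 2.8 kcal/mol. By the class's rule the estimate is -18.8 kcal/mol plus 1.7 kcal/mol, or -17.1 kcal/mol: a gap of 0.4 kcal/mol to the computed -16.7 kcal/mol, inside that rule's margin of 0.7 kcal/mol; on this step the class's rule is the closer of the two.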